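What could the forecaster see before any calculation existed? It had the two drawn molecules, the labels on the reacting atoms, the list of bonds that change, the method and the medium; it had no energy, no length and no bond order.

The step drawn here, read from left to right, is a [2+2] cycloaddition of two ketenes to a 4-alkylidene beta-lactone (the diketene type).

Partner A is `C[CH:5]=[C:2]=O`, which bears C2 and C5, and partner B is `COC(C)=[C:4]=[O:9]`, which bears C4 and O9. Partner A carries a methyl group on C5, and partner B carries a methoxy group and a methyl group on the carbon joined to C4. Two bonds form, C5-C4 and C2-O9, while C5-C2 and C4-O9 each drop to a single bond. The product as drawn holds a four-membered ring.

The forecaster reasoned that C5 would act as the nucleophile toward C4. It expected O9 to close on the electrophilic C2. The forecaster argued that the carbon-carbon bond should form ahead of the carbon-oxygen bond because the nucleophilic carbon should be the better donor. It expected C5-C4 to be stretched at the transition state and C2-O9 to be stretched further. The forecaster thought that the methoxy group on one side and the methyl group on the other would partly cancel. It concluded that the barrier should come mainly from two cumulenes that must bend and a four-membered ring that must form. It expected the transition state to sit roughly midway along the path because both new bonds should still be elongated while the cumulene geometries should have only partly bent.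

Before any distance can be trusted, one has to know that the structure is a genuine saddle point. The optimised structure has a single imaginary frequency of 157i cm-1.

How far apart do the two carbons of the new carbon-carbon bond stand there? The saddle point has a C5-C4 distance of 1.67 Å at the transition state. The forecast of 2.05 Å for C5-C4 was 0.38 Å too long.

What of the oxygen end? The same structure has a C2-O9 distance of 2.54 Å. The forecast of 2.30 Å for C2-O9 was 0.24 Å too short.

For scale, the finished ring has a C5-C4 distance of 1.51 Å at the product end of the path and a C2-O9 distance of 1.39 Å.

Which stretch does the motion across the saddle point carry? C5-C4 makes up 24% of the stretching of the two forming bonds in the imaginary mode, and C2-O9 makes up 76% of the stretching of the two forming bonds in the imaginary mode.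

A distance is one measure; how much bond stands between two atoms is another. Here, by bond order is meant the Wiberg bond order in the IAO basis, by charge the IAO charge, at B3LYP-D3(BJ)/def2-SVP. The saddle point carries a C5-C4 bond order of 0.69 at the transition state and a C2-O9 bond order of 0.12.

And the two bonds that must drop to single bonds? The calculation has a C5-C2 bond order of 1.21 and a C4-O9 bond order of 1.47.

How far along is the step as a whole? The two forming bonds have made 40% of their change in bond order on average, with a synchronicity of 0.29 at the transition state. The blind forecast that the transition state would be central holds: this is a central transition state.

That leaves the energies, and the convention has to be fixed before any of them can be read. Energies are given in electronic energy at ωB97M-V/def2-TZVP//B3LYP-D3(BJ)/def2-SVP in the gas phase, unless something else is named, and a barrier is counted from the complex of the two partners.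

Which frontier pairing of the two partners lies closer? The gap from the HOMO of partner A to the LUMO of partner B at B3LYP-D3(BJ)/def2-SVP, 4.9 eV, and the gap from the HOMO of partner B to the LUMO of partner A at B3LYP-D3(BJ)/def2-SVP, 4.9 eV, are about the same.

What does it cost to bring the two partners into this geometry, and what comes back? The 11.7 kcal/mol of electronic energy to distort partner A, the 29.2 kcal/mol of electronic energy to distort partner B and the electronic interaction energy of -30.9 kcal/mol between them add up to the barrier of 10.0 kcal/mol in electronic energy above the separated molecules at B3LYP-D3(BJ)/def2-SVP in the gas phase.

How much does the whole step release? The path ends with a reaction energy in electronic energy between the minima at the two ends of the path at ωB97M-V/def2-TZVP//B3LYP-D3(BJ)/def2-SVP in the gas phase that comes to -37.6 kcal/mol.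

One question remains: how high is the pass from the starting minimum? The calculation arrives at a 16.1 kcal/mol barrier in electronic energy above the complex of the two partners at ωB97M-V/def2-TZVP//B3LYP-D3(BJ)/def2-SVP in the gas phase. The blind forecast of 23.0 kcal/mol for the barrier in electronic energy above the complex of the two partners at ωB97M-V/def2-TZVP//B3LYP-D3(BJ)/def2-SVP in the gas phase was 6.9 kcal/mol too high.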